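We begin with the ring in which the bonds change, and for that we need the step on the board: `C[CH:1]=[N+:9]=[N-:4].CC(=O)N[C:7](C)=[CH2:2]>>CC(=O)N[C@@:7]1(C)[N:4]=[N:9][C@H:1](C)[CH2:2]1`. At the saddle point the reacting atoms form a ring of five atoms: C1, N9, N4, C7 and C2.

Let us read the two ends. On the left, C1 carries a methyl group and is joined to N9, and N4 is the terminal nitrogen. In the other molecule, C7 carries a methyl group and the amide nitrogen, and C2 is its methylene end. On the right, the new bonds C1-C2 and N4-C7 close a ring. C1-N9 drops to a single bond, and so does C2-C7. The step drawn here, read from left to right, is a 1,3-dipolar cycloaddition of a diazo compound to an alkene.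

The saddle point and the minima on both sides are optimised at B3LYP-D3(BJ)/def2-SVP, and every other level is a single point on those geometries. The level is B3LYP-D3(BJ)/def2-SVP in the gas phase, the energies are given in electronic energy and a barrier is counted from the complex of the two partners, unless something else is named. Two questions stand open. What does going to each other level do to the barrier of this step? And how high is the barrier at each of them?

We take the shifts one name after another, beginning with the two levels that share a name and differ in basis set. In electronic energy in the gas phase, the change from B3LYP-D3(BJ)/def2-SVP to PBE0-D3(BJ)/def2-SVP//B3LYP-D3(BJ)/def2-SVP moves the barrier, counted from the complex of the two partners, by 1.0 kcal/mol: the two values count as about the same. With the other basis set, in electronic energy in the gas phase, the change from B3LYP-D3(BJ)/def2-SVP to PBE0-D3(BJ)/def2-TZVP//B3LYP-D3(BJ)/def2-SVP moves the barrier, counted from the complex of the two partners, by 1.0 kcal/mol: the two values count as about the same. Turning to the next name on the board, in electronic energy in the gas phase, the change from B3LYP-D3(BJ)/def2-SVP to ωB97X-D/def2-SVP//B3LYP-D3(BJ)/def2-SVP raises the barrier, counted from the complex of the two partners, by 2.4 kcal/mol. For its neighbour by name, in electronic energy in the gas phase, the change from B3LYP-D3(BJ)/def2-SVP to ωB97M-V/def2-TZVP//B3LYP-D3(BJ)/def2-SVP raises the barrier, counted from the complex of the two partners, by 1.4 kcal/mol. Last on the board, in electronic energy in the gas phase, the change from B3LYP-D3(BJ)/def2-SVP to M06-2X/def2-TZVP//B3LYP-D3(BJ)/def2-SVP raises the barrier, counted from the complex of the two partners, by 2.6 kcal/mol.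

Now the barriers themselves, in the same order. We start from an 18.1 kcal/mol barrier at B3LYP-D3(BJ)/def2-SVP in the gas phase, in electronic energy, above the complex of the two partners. The pair with the shared name has a 17.1 kcal/mol barrier at PBE0-D3(BJ)/def2-SVP//B3LYP-D3(BJ)/def2-SVP in the gas phase, in electronic energy, above the complex of the two partners and a 17.1 kcal/mol barrier at PBE0-D3(BJ)/def2-TZVP//B3LYP-D3(BJ)/def2-SVP in the gas phase, in electronic energy, above the complex of the two partners. The next two names have a 20.5 kcal/mol barrier at ωB97X-D/def2-SVP//B3LYP-D3(BJ)/def2-SVP in the gas phase, in electronic energy, above the complex of the two partners and a 19.5 kcal/mol barrier at ωB97M-V/def2-TZVP//B3LYP-D3(BJ)/def2-SVP in the gas phase, in electronic energy, above the complex of the two partners. The row closes with a 20.7 kcal/mol barrier at M06-2X/def2-TZVP//B3LYP-D3(BJ)/def2-SVP in the gas phase, in electronic energy, above the complex of the two partners.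

One more question remains: what does the whole step release at each level? Our starting entry is a reaction energy of -27.3 kcal/mol at B3LYP-D3(BJ)/def2-SVP in the gas phase, in electronic energy, between the minima at the two ends of the path. The pair with the shared name has a reaction energy of -35.7 kcal/mol at PBE0-D3(BJ)/def2-SVP//B3LYP-D3(BJ)/def2-SVP in the gas phase, in electronic energy, between the minima at the two ends of the path and a reaction energy of -35.4 kcal/mol at PBE0-D3(BJ)/def2-TZVP//B3LYP-D3(BJ)/def2-SVP in the gas phase, in electronic energy, between the minima at the two ends of the path. The next two names have a reaction energy of -35.5 kcal/mol at ωB97X-D/def2-SVP//B3LYP-D3(BJ)/def2-SVP in the gas phase, in electronic energy, between the minima at the two ends of the path and a reaction energy of -36.9 kcal/mol at ωB97M-V/def2-TZVP//B3LYP-D3(BJ)/def2-SVP in the gas phase, in electronic energy, between the minima at the two ends of the path. The board closes with a reaction energy of -32.6 kcal/mol at M06-2X/def2-TZVP//B3LYP-D3(BJ)/def2-SVP in the gas phase, in electronic energy, between the minima at the two ends of the path.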